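Two molecules meet here, `Br[C:9]#[N+:5][O-:4]` and `c1coc([C:3]2=[CH:2]CCC2)c1`. In the first, a bromine sits on C9, and C9 is triply bonded to N5. N5 carries a formal positive charge and is bonded in turn to the terminal O4, which carries a formal negative charge. In the second, the double bond of a cyclopentene runs between C3 and C2. C3 bears a furan ring, attached through the carbon next to the ring oxygen. C2 bears a hydrogen, and three methylene groups complete the carbocycle.

What can happen? The chain of C9, N5 and O4 has two ends, the double bond has two carbons, and the ends can pair with the carbons in two ways. Path 2 is drawn as `Br[C:9]#[N+:5][O-:4].c1coc([C:3]2=[CH:2]CCC2)c1>>Br[C:9]1=[N:5][O:4][C@@H:2]2CCC[C@:3]12c1ccco1`: C9-C3 forms and O4-C2 forms, and the carbon with the furan ring ends up bonded to C9. Path 1 is drawn as `Br[C:9]#[N+:5][O-:4].c1coc([C:3]2=[CH:2]CCC2)c1>>Br[C:9]1=[N:5][O:4][C@:3]2(c3ccco3)CCC[C@H:2]12`: C9-C2 forms and O4-C3 forms, and the carbon with the furan ring ends up bonded to O4. Each product holds a new five-membered ring fused to the old carbocycle. In both, C9 keeps its bromine, C9-N5 drops to a double bond and C3-C2 drops to a single bond.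

Three questions stand open. How far have the new bonds come at each transition state? What barrier does each pairing have? What, in the charges and in the position along the path, sets the two transition states apart?

The first question needs a measure of bond change. Charges are IAO charges and bond orders are Wiberg bond orders in the IAO basis, at B3LYP-D3(BJ)/def2-SVP. Both paths pass through a transition state in which the reacting atoms form a ring of five atoms. Take path 2 and its two new bonds: C9-C3 has made 24% of its change in bond order at the transition state of path 2, and O4-C2 has made 23% of its change in bond order. Turn to path 1, with its pairing reversed: C9-C2 has made 25% of its change in bond order at the transition state of path 1, and O4-C3 has made 13% of its change in bond order.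

Next comes the height of the two saddle points. Unless something else is named, an energy here is an electronic energy at ωB97M-V/def2-TZVP on geometries from B3LYP-D3(BJ)/def2-SVP in the gas phase and a barrier is counted from the separated molecules. Set side by side, from path 2 to path 1 the barrier in electronic energy above the separated molecules at ωB97M-V/def2-TZVP//B3LYP-D3(BJ)/def2-SVP in the gas phase goes down by 1.3 kcal/mol, from 9.8 kcal/mol to 8.5 kcal/mol. On these barriers, path 1 is favoured over path 2, of the paths computed.

What do the charges show at the two saddle points? Start with the carbon that carries the bromine: the charge on C9 at the transition state of path 2, -0.13 e, and that at the transition state of path 1, -0.13 e, are about the same. Then come the atoms that meet across the other new bonds. On path 2 the calculation has -0.31 e on O4 at the transition state of path 2, -0.02 e on C3 and -0.09 e on C2. Path 1 shows -0.33 e on O4 at the transition state of path 1, 0.01 e on C3 and -0.15 e on C2.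

Do the two new bonds of path 2 keep pace with each other? C9-C3 and O4-C2 are about equally far along at the transition state of path 2.

And where along the reaction do the saddle points lie? The transition state is early in both paths.

What do the two products come to? The reaction energy in electronic energy between the separate, relaxed molecules of the two sides at ωB97M-V/def2-TZVP//B3LYP-D3(BJ)/def2-SVP in the gas phase on path 2, -57.6 kcal/mol, is higher than that on path 1, -58.8 kcal/mol.

The two transition states can also be read with the method that made their geometries: the barrier in electronic energy above the separated molecules at B3LYP-D3(BJ)/def2-SVP in the gas phase on path 1, 2.6 kcal/mol, is lower than that on path 2, 5.1 kcal/mol.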